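`C[C@H:8]1[O:4][C:2](=O)[CH2:3][CH:7]=[C:9]1C(=O)C(F)(F)F>>C/[CH:8]=[C:9](\C(=O)C(F)(F)F)[CH:7]=[CH2:3].O=[C:2]=[O:4]`

`CC(C)C[C:9]1=[CH:7][CH2:3][C:2](=O)[O:4][C@H:8]1C>>CC(C)C/[C:9]([CH:7]=[CH2:3])=[CH:8]\C.O=[C:2]=[O:4]`

The pair shown is made of two reactions of a single class: each time, from left to right as drawn, a retro-hetero-Diels-Alder loss of carbon dioxide from a 3,6-dihydro-2-pyranone to a diene.

The same ring stands on the left-hand side of the trifluoroacetyl member and of the isobutyl member: six-membered, made of five carbons and one oxygen, with a carbonyl group in the ring, one ring double bond and a methyl group on the ring carbon that carries the oxygen. Going round it, O4 links C8 to the carbonyl carbon C2, C3 is the methylene between C2 and C7, and C9, double-bonded to C7, is bonded to C8. The right-hand side of each reaction holds two molecules: carbon dioxide, which contains C2 and O4, and an open-chain diene with C3, C7, C9 and C8 in a row. C3-C2 breaks and C8-O4 breaks. C3-C7 rises to a double bond, C9-C8 rises to a double bond, O4-C2 rises to a double bond, and C7-C9 drops to a single bond. The one group that changes is the group on C9: trifluoroacetyl in the trifluoroacetyl member, isobutyl in the isobutyl member. On the left-hand side it sits on a carbon of the ring double bond; on the right-hand side, on an inner carbon of the diene. Its carbon C9 is an atom whose bonds change, directly bonded to C7 and to C8. C8 is one end of a broken bond, and C3, a carbon end of the other, lies two bonds from C9.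

The four reaction energies are computed at B3LYP-D3(BJ)/def2-SVP for the gas phase; neither kind of energy has structures of its own: structures and harmonic frequencies are those of B3LYP-D3(BJ)/def2-SVP; right-hand side less left-hand side, taken between the separate, relaxed molecules of the two sides: that is either member's reaction energy; which member has the lower, that is the more negative, reaction energy is said only for differences above 1.0 kcal/mol; the zero-point-corrected energy of a molecule is its electronic energy together with what its harmonic vibrations hold at absolute zero. For the reaction energy in electronic energy the calculation returns 8.7 kcal/mol for the trifluoroacetyl member and 4.2 kcal/mol for the isobutyl member: a difference of 4.5 kcal/mol, and the isobutyl member lies lower. Taken in the zero-point-corrected energy, the reaction energy is 4.9 kcal/mol in the trifluoroacetyl member's case and 0.7 kcal/mol in the isobutyl member's; the difference comes to 4.2 kcal/mol, and the lower value belongs to the isobutyl member. The difference, the isobutyl member's reaction energy less the trifluoroacetyl member's, is what a formal exchange would cost or give: the isobutyl member's reaction forwards together with the trifluoroacetyl member's backwards. The step from electronic energy to the zero-point-corrected energy changes the reaction energy of the trifluoroacetyl member by -3.8 kcal/mol and that of the isobutyl member by -3.5 kcal/mol: the difference goes from -4.5 kcal/mol to -4.2 kcal/mol, a change of 0.3 kcal/mol. In this class, where 300 pairs of 247 reactions are counted, one reaction energy shifts by 3.7 kcal/mol and a pair's difference by 0.1 kcal/mol (median sizes); in eight pairs out of ten the difference changes by 0.3 kcal/mol at most; a lower member can be named in electronic energy in 215 pairs: in the zero-point-corrected energy the same member is lower in 206, the other in none, and the call is too close in 9; the pairs counted for the class include this pair. If a further pair from the class is to be judged, take the difference as it stands in electronic energy and use that value in the zero-point-corrected energy: eight pairs out of ten stay within 0.3 kcal/mol; of the 215 ranked pairs the ranking survives in 206; single reaction energies are shifted at least twice as much, 3.7 kcal/mol against 0.1 kcal/mol in the median; whether the harmonic treatment is right in itself, these counts do not say. This pair's own difference changes by 0.3 kcal/mol between the two settings, within the rule's 0.3 kcal/mol; the ranking is the same both times: the isobutyl member lies lower in electronic energy and in the zero-point-corrected energy.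

How often such an estimate holds was counted on some computed cases of the class; for further cases it may hold less often.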